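`FC(F)(F)[C@@H:8]([CH:3]=[CH2:9])[O:2][C:4](C(F)(F)F)=[NH:7]`

A trifluoromethyl group sits on each side of this drawing: one on C4, the imidate carbon, and one on C8, the stereocentre, which also carries a hydrogen and O2 and stands next to the vinyl group of C3 and C9. The step as drawn: `FC(F)(F)[C@@H:8]([CH:3]=[CH2:9])[O:2][C:4](C(F)(F)F)=[NH:7]>>FC(F)(F)/[CH:8]=[CH:3]/[CH2:9][NH:7][C:4](C(F)(F)F)=[O:2]`. As drawn, from left to right, this step is a [3,3]-sigmatropic rearrangement of an allylic imidate to an amide (the Overman type).

The left side is one open-chain molecule. C4 is double-bonded to N7, which bears a hydrogen, and single-bonded to O2, and O2 links C4 to C8. C3 bears one hydrogen and C9 is the terminal methylene of the alkene. The reacting atoms are N7, C4, O2, C8, C3 and C9, and at the saddle point they form a ring of six atoms, a chair. N7-C9 forms and O2-C8 breaks. C4-O2 rises to a double bond and N7-C4 drops to a single bond. C8-C3 rises to a double bond and C3-C9 drops to a single bond. The product has a carbonyl at C4, an amide nitrogen N7 bearing C9, and a new alkene, drawn trans, with the trifluoromethyl group on C8, which is a stereocentre no more.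

One level throughout, B3LYP-D3(BJ)/def2-SVP, gas phase, geometries and harmonic frequencies included; in this class one molecule passes through the saddle point; each barrier is taken from the reactant at its lowest located minimum. No vibration is ever at rest; what all of them keep at absolute zero is the zero-point energy, and its change enters the barrier. For this step the calculation gives 33.5 kcal/mol in electronic energy and 32.5 kcal/mol with zero-point energy: its correction is -1.0 kcal/mol. 226 steps counted for the class: a median correction of -1.2 kcal/mol, four in five between -1.7 kcal/mol and -0.9 kcal/mol; this step's correction lies inside that range. A margin of 0.5 kcal/mol around the electronic barrier less 1.2 kcal/mol took in at least four in five of these steps: keep it for a further step. On this step the rule predicts 32.3 kcal/mol, the calculation finds 32.5 kcal/mol, 0.2 kcal/mol away, inside the margin.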